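I start at the reactant end, with two separate molecules and nothing new bonded yet. Here is the step as drawn: `O=c1o[c:4](C(F)(F)F)[cH:5][cH:8][cH:2]1.CS[C:6]#[CH:9]>>CS[C:6]1=[CH:9][C@@:4]2(C(F)(F)F)OC(=O)[C@@H:2]1[CH:8]=[CH:5]2`. As drawn, from left to right, this step is a Diels-Alder reaction of a 2-pyrone with an alkyne.

I take the ring partner now. It is a six-membered ring: the carbonyl carbon, the ring oxygen, then C4, C5, C8 and C2. C4 is bonded to the ring oxygen and carries the trifluoromethyl group. C2 is bonded to the carbonyl carbon and carries a hydrogen. The four carbons C4, C5, C8 and C2 form a chain inside the ring, with C4 and C2 at its ends.

Next, the alkyne. It has two carbons joined by a triple bond. C6 carries the sulfur with its methyl group. C9 carries a hydrogen.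

Now I read the right-hand side. C2 is bonded to C6. C4 is bonded to C9. So two bonds form: C2-C6 and C4-C9. A new six-membered ring closes through C2, C6, C9, C4, C5 and C8. The carbonyl carbon and the ring oxygen now bridge C2 and C4.

I want to track the other bonds too, and I will use bond orders. The bond orders are of Wiberg's kind, in the IAO basis. C8-C5 rises to a double bond. C5-C4 and C2-C8 each drop to a single bond. C6-C9 is drawn triple on the left and double on the right.

That settles the drawing. Now I need energies. The level is B3LYP-D3(BJ)/def2-SVP in the gas phase and the energies are given in electronic energy, unless something else is named; a barrier is counted from the complex of the two partners.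

The atoms to look at now are C4 and C9, then C2 and C6. At 1% of the stretch of the path in which the bonds change the electronic energy at B3LYP-D3(BJ)/def2-SVP in the gas phase is 13.7 kcal/mol above the complex of the two partners, with C2-C6 at 3.15 Å (bond order 0.02), C4-C9 at 2.42 Å (0.08).

Where does the transition state lie? The transition state lies at 26% of the stretch of the path in which the bonds change.

How high is the barrier? The calculation puts the climb at a 24.0 kcal/mol barrier in electronic energy above the complex of the two partners at B3LYP-D3(BJ)/def2-SVP in the gas phase. Beside it stands a 28.5 kcal/mol barrier in electronic energy above the complex of the two partners at ωB97M-V/def2-TZVP//B3LYP-D3(BJ)/def2-SVP in the gas phase.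

Which of the two new bonds has come further at that saddle point? At the transition state, C4-C9 is further along than C2-C6.

How far have the two forming bonds come there in bond order? The two forming bonds have made 32% of their change in bond order at the transition state, on average: by that measure (under 40% early, over 60% late) it is early; where it lies on the way, in per cent of the stretch, is another measure.

Do the two bonds change together or one after the other? Along the path C2-C6 lags behind C4-C9.

At what point does each bond reach the middle of its change? C4-C9 reaches half of its change at 26% of the stretch of the path in which the bonds change, and C2-C6 reaches half of its change at 69% of that stretch.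

I note the overall shape and commit to it. The path has a single stage.

I return to the same four atoms: C4 and C9, then C2 and C6. At 99% of the stretch of the path in which the bonds change the electronic energy at B3LYP-D3(BJ)/def2-SVP in the gas phase is 18.5 kcal/mol below the complex of the two partners, with C2-C6 at 1.68 Å (bond order 0.89), C4-C9 at 1.54 Å (0.96).

The point at 99% of that stretch is not the path's end: its energy stands 14.6 kcal/mol above the minimum at the product end of the path. The step has a reaction energy of -33.1 kcal/mol in electronic energy between the minima at the two ends of the path at B3LYP-D3(BJ)/def2-SVP in the gas phase.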